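Here is the problem as it is set. We are given the step `[H]/N=[CH:6]/[N+:2]([N-:3]C)=[CH2:7]>>[H]/N=[CH:6]/[N:3](C)[N:2]=[CH2:7]`, and we are asked how high the barrier stands above the reactant and what the reaction energy is. The convention for the answer comes next. The saddle point and the energies are the RGD1 data set's: electronic energies at B3LYP-D3/TZVP in the gas phase, each side as the set optimised it. The set assigned the saddle point to this reaction with a trained classifier and reports no path followed from it at a DFT level. Bond orders (Wiberg, IAO basis) and IAO charges are ours, at B3LYP-D3(BJ)/def2-SVP on the set's geometries.

We read the structures before anything else. In the reactant C6, the carbon of the formimidoyl group, is bonded to N2, which carries the formal positive charge; its neighbour N3 carries the formal negative charge and a methyl group. In the product C6 is bonded to N3, and neither nitrogen carries a formal charge. So N3-C6 forms and C6-N2 breaks, and the reacting atoms N2, N3 and C6 make a ring of three atoms at the transition state.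

What would one say from the drawings alone? The forecaster reasoned that the loss of charge separation should give a large driving force. It thought that the empty pi-star orbital at C6 could accept the N3 lone pair while the old bond was still largely intact. Against this, the forecaster argued that the migrating group would have to twist out of conjugation, and that the small ring should add a cost. From the driving force it expected only a moderate stretch of the breaking bond, and it expected the forming contact to be the longer of the two.

Now the geometry at the saddle point, where we find lengths of 1.73 Å for N3-C6 and 1.57 Å for C6-N2 at the transition state. On the forming bond, the forecast of 1.85 Å for N3-C6 came out 0.12 Å too long, which counts as a hit. The forecast of 1.60 Å for C6-N2 came out 0.03 Å too long, which counts as a hit.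

Next the energies. The climb comes out as a barrier of 35.7 kcal/mol above the reactant. As to its height, the blind forecast of 27.0 kcal/mol for the barrier came out 8.7 kcal/mol too low. For the balance between the two sides the calculation gives a reaction energy that comes to -25.7 kcal/mol. The way back faces a 61.4 kcal/mol reverse barrier above the product.

In short: a barrier of 35.7 kcal/mol above the reactant at B3LYP-D3/TZVP; a reaction energy of -25.7 kcal/mol at B3LYP-D3/TZVP.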